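What happens in this reaction, `CC(=O)[N-:8][N+:7](C)=[CH2:4].CC(=O)O[CH:5]=[CH2:6]>>CC(=O)O[C@@H:5]1[N:8](C(C)=O)[N:7](C)[CH2:4][CH2:6]1`, and how high is its barrier?

Start with the bonds. Two have to be made: C4-C6 forms and N8-C5 forms. Two others stay in place but change: C4-N7 drops to a single bond, and C6-C5 drops to a single bond. Nothing has to break outright, and no atom leaves.

Now look at where those labels sit. The reactant `[CH2:4]=[N+:7](C)[N-:8]C(C)=O` holds a chain of three heavy atoms, C4, N7 and N8. C4 is a methylene end, double-bonded to N7. N7 carries a methyl group and the formal positive charge. N8 is joined to N7 by a single bond, carries the formal negative charge and bears the acetyl group. The other reactant, `[CH2:6]=[CH:5]OC(C)=O`, is vinyl acetate. Its double bond joins C6, a methylene end, to C5, and C5 bears the oxygen of the acetate group.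

So the two ends of the three-atom chain each meet one end of the double bond: C4 goes to C6, and N8 goes to C5. Walk round the product, `CC(=O)O[C@H:5]1[CH2:6][CH2:4][N:7](C)[N:8]1C(C)=O`: C5, N8, N7, C4, C6 and back to C5, a ring of five atoms. Every substituent stays where it was: N7 keeps its methyl group, N8 its acetyl group and C5 its acetate oxygen. Both nitrogens are formally neutral in the product. C5 now bears a hydrogen, the acetate oxygen, N8 and C6, so it is a stereocentre, and the product is drawn with one configuration there.

The transition state of this step has the exo shape. What remains is the height of its barrier.

No structure was relaxed in a solvent: each number there rests on single points at the gas-phase geometries and is set against the gas phase; energies are electronic, at B3LYP-D3(BJ)/def2-SVP, the barrier counted from the complex of the two partners; 0.5 kcal/mol or less counts as about the same. The calculation gives this step a barrier of 8.9 kcal/mol in the gas phase. For acetonitrile, the conductor-like model lowers the barrier by 0.1 kcal/mol; SMD lowers it by 0.2 kcal/mol: both count as about the same as in the gas phase. For toluene, the conductor-like model leaves the barrier unchanged to the tenth of a kcal/mol; SMD lowers it by 0.2 kcal/mol: both count as about the same as in the gas phase. Between the two solvents in the conductor-like model the barrier differs by 0.1 kcal/mol, which counts as about the same. Charges are IAO charges. The labelled atoms are C4, N7 and N8 of the chain with the formal charges and C5 and C6 of the vinyl group, the atoms at which C4-C6 and N8-C5 form and C4-N7 and C6-C5 drop to single bonds. At the transition state the labelled atoms bear 0.16 e less charge, signs aside, than at the reactant end of the path. In every 100 steps computed alike whose labelled atoms bear over 0.10 e less charge, signs aside, at the transition state, acetonitrile in the conductor-like model lowers the barrier in 31, raises it in 33 and leaves it about the same in 36: this step belongs to the 36 with about the same barrier; in SMD acetonitrile leaves this step's barrier about the same.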